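Start with the drawn structures. Partner A is `Cl[C:3]1=[CH:8]C[CH:9]=[CH:5]1`, which bears C3, C5, C8 and C9, and partner B is `[CH2:4]=[CH:2][N+](=O)[O-]`, which bears C2 and C4. In partner A a chlorine sits on C3, one of the two inner carbons of the diene unit, and the ends C8 and C9 are tied to each other through a methylene bridge, giving a five-membered ring. In partner B the nitro group sits on C2, while C4 is a plain methylene end.

Two new bonds close in the same step: C8-C4 forms and C9-C2 forms. C3-C5 rises to a double bond. C8-C3 drops to a single bond, and C5-C9 and C4-C2 each drop to a single bond as well. The product is a bicyclic skeleton with the chlorine still on the remaining alkene.

The two ends of each partner are unlike. C8 is next to the chlorine-bearing carbon and C9 is next to C5, which carries only hydrogen. That raises practical questions. Do the two new bonds close evenly? Which one has come further at the top of the climb?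

The reacting atoms form a ring of six at the exo saddle point, and in the optimised structure C9-C2 at the transition state, 2.46 Å, is longer than C8-C4, 2.06 Å. A word on terms: by bond order is meant the Wiberg bond order in the IAO basis, by charge the IAO charge, at B3LYP-D3(BJ)/def2-SVP. On that scale the bond order of C8-C4 at the transition state, 0.46, is larger than that of C9-C2, 0.25. Followed from reactants to product, along the path C8-C4 changes before C9-C2, and the path runs in one stage.

How much of the change is done at the top? In the calculation on average the two forming bonds stand at 36% of their change in bond order at the transition state, and the saddle point is early.

How high is the climb, and where does the step end? For the energies, barriers are counted from the separated molecules; unless something else is named they are given in electronic energy, in the gas phase, at ωB97M-V/def2-TZVP//B3LYP-D3(BJ)/def2-SVP. The computed result is an 11.1 kcal/mol barrier in electronic energy above the separated molecules at ωB97M-V/def2-TZVP//B3LYP-D3(BJ)/def2-SVP in the gas phase. The step ends with a -34.9 kcal/mol reaction energy in electronic energy between the separate, relaxed molecules of the two sides at ωB97M-V/def2-TZVP//B3LYP-D3(BJ)/def2-SVP in the gas phase.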